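Every bond survives this step, and the start and the end are drawn alike. The main change is in the arrangement about a single axis. The step, each time, is a turn around the bond from carbon to nitrogen in an N-aryl amide. I want a feel for the cost of that turn in each case, and I begin from the structures. A neural network potential named OrbMol v2 provided the energies and geometries. I take the drawings in turn and read what sits on each axis.

First comes molecule A, `O=c1[nH]c[c:2]([NH:4][C:6](=[O:5])COc2ccc(C(C)C)cc2)c(=[O:1])[nH]1`. C6 holds O5 and a methylene carbon, and that methylene leads through an ether oxygen to a benzene ring with an isopropyl group opposite the oxygen. N4 holds H4 and C2, a carbon of a uracil ring, and O1 sits on the ring carbon beside C2. In the form it leaves C2 of molecule A stands on the side of O5, and in the form it reaches H4 does. A turn about N4-C2 of molecule A comes with the motion.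

Then comes molecule B, `O(CC)[C:12](=[O:10])[C:8]([NH:9][c:7]1nc(cs1)-c1ccc(cc1O)OC)=[O:13]`. C8 holds O13 and C12, and C12 is the carbonyl carbon of an ethyl ester, with O10 on it. N9 holds H9 and C7, the carbon between the nitrogen and the sulfur of a thiazole ring. That ring also carries a benzene ring with a hydroxy group and a methoxy group. The side of O13 of molecule B is held by C7 in the form it leaves and by H9 in the form it reaches. C12-C8 of molecule B turns as well on the way.

Now I look at molecule C, `n1c(CC)c(CC)c(=O)[nH]c1-c1c(cc[c:16](c1)[NH:14][C:19](C(=[O:17])N)=[O:18])OCCC`. C19 holds O18 and the carbonyl carbon of a primary amide, with O17 on that carbon. N14 holds H14 and C16, a carbon of a benzene ring with a propoxy group opposite it. The same ring bears a diethyl pyrimidinone ring. In the form it leaves C16 of molecule C stands on the side of O18, and in the form it reaches H14 does. C16-N14 of molecule C turns as well on the way.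

How do the barriers rank?

I follow each axis and the contact beside it, starting with the uracil case. C6-N4 of molecule A goes from 1.36 Å in the form it leaves to 1.46 Å at the transition state and to 1.38 Å in the form it reaches. At the saddle point the distance H4···O1 of molecule A comes to 3.8 Å; it is 2.2 Å in the form it leaves and 3.4 Å in the form it reaches. I move on to the ester. C8-N9 of molecule B reads 1.44 Å at the saddle point, against 1.37 Å in the form it leaves and 1.38 Å in the form it reaches. The contact H9···O10 of molecule B moves from 2.1 Å through 2.5 Å in the transition state to 3.9 Å. I finish with the primary amide. C19-N14 of molecule C moves from 1.34 Å through 1.43 Å at the saddle to 1.35 Å. The distance H14···O17 of molecule C moves from 2.1 Å through 3.4 Å at the transition state to 3.9 Å.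

I turn to the energies. Counting starts at the starting minimum, in gas-phase electronic energy. I read a climb of 18.5 kcal/mol to the saddle point for molecule A. I note a saddle point 13.1 kcal/mol above the start for molecule B. I then find a climb of 26.1 kcal/mol to the saddle point for molecule C. A single starting conformer stands behind each barrier. I set the barriers in a row. The barriers rise in the order molecule B, molecule A, molecule C. I keep the limits of this comparison in view. These molecules differ in more than the groups beside the axis. I hold that in mind and look at where each step ends. The end of molecule A lies 7.1 kcal/mol above the start. The end of molecule B lies at 0.9 kcal/mol against the start, which counts as level. Counted from the start, the final form of molecule C is 8.7 kcal/mol higher. Each molecule has a single located transition state here, and others may exist. My last note concerns the source of these energies. OrbMol v2 imitates ωB97M-V with def2-TZVPD.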